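Seeing `C[S:7]C.Cc1ccc([CH2:9][F:8])cc1>>Cc1ccc([CH2:9][S+:7](C)C)cc1.[F-:8]`, the forecaster reasoned that fluoride would be a poor leaving group. The step drawn here, read from left to right, is a bimolecular alkylation of a sulfide by an alkyl halide to a sulfonium salt. Partner A is `C[S:7]C`, which bears S7, and partner B is `Cc1ccc([CH2:9][F:8])cc1`, which bears F8 and C9.

What can be read off the drawing before any number is trusted? S7 carries two methyl groups. C9 is a methylene carbon joined to F8 and to a ring that has a methyl group para to it. The bond S7-C9 forms and C9-F8 breaks. Two neutral molecules go in, and a cation and a fluoride ion come out.

The forecaster judged the carbon-fluorine bond short and strong. It reasoned that the ring at C9 would help a little, and it expected the methyl group on that ring to add some further help. The forecaster concluded that displacing fluoride with a neutral sulfide would be uphill or about thermoneutral. From these points it reasoned toward a figure for the barrier above the complex. The forecaster argued that such a reluctant leaving group should give a late transition state. C9-F8 should be stretched beyond its normal length, while S7-C9 should still be long and partly formed. The forecaster concluded with a length for each bond.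

What has to be established first is whether a single saddle point joins the two ends. The path has a single stage, and the transition state carries a single imaginary frequency of 344i cm-1. What, then, are its dimensions? The breaking bond needs a starting value, and the calculation has C9-F8 measuring 1.43 Å at the reactant end of the path. The optimised structure has C9-F8 measuring 2.16 Å at the transition state. The forecast of 2.00 Å for C9-F8 was 0.16 Å too short. The forming bond needs an end point too, and this is S7-C9 measuring 1.85 Å at the product end of the path. The saddle structure itself has S7-C9 measuring 2.42 Å at the transition state. The forecast of 2.30 Å for S7-C9 was 0.12 Å too short, which counts as a hit. How straight is the line through the carbon? The three atoms make an angle S7-C9-F8 of 162° at the transition state.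

Which way does electron density have to travel? The frontier orbitals offer a first answer: the gap from the HOMO of partner B to the LUMO of partner A at B3LYP-D3(BJ)/ma-def2-SVP (with p functions on hydrogen), 7.3 eV, is larger than the gap from the HOMO of partner A to the LUMO of partner B at B3LYP-D3(BJ)/ma-def2-SVP (with p functions on hydrogen), 5.4 eV. Charges can test that answer, once their meaning is fixed. Bond orders are Wiberg bond orders in the IAO basis and charges are IAO charges, at B3LYP-D3(BJ)/ma-def2-SVP (with p functions on hydrogen). Partner A has given up 0.38 e of charge at the transition state, and partner B has taken up 0.38 e of charge at the transition state. Where does that charge settle? The calculation places F8 with a charge of -0.39 e at the reactant end of the path and F8 with a charge of -0.82 e at the transition state.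

How high is the climb? What follows is electronic energy at ωB97M-V/def2-TZVP on geometries from B3LYP-D3(BJ)/ma-def2-SVP (with p functions on hydrogen) in a conductor-like polarizable continuum model of acetonitrile wherever nothing else is named, with each barrier counted from the complex of the two partners; the geometries were optimised in that medium too. The two ends of the path need comparing as well, and the step has a 12.4 kcal/mol reaction energy in electronic energy between the minima at the two ends of the path at ωB97M-V/def2-TZVP//B3LYP-D3(BJ)/ma-def2-SVP (with p functions on hydrogen) in a conductor-like polarizable continuum model of acetonitrile. What does the medium contribute? Going from the gas phase to a conductor-like polarizable continuum model of acetonitrile at B3LYP-D3(BJ)/ma-def2-SVP (with p functions on hydrogen), both on the geometries optimised in a conductor-like polarizable continuum model of acetonitrile, in electronic energy, lowers the barrier, counted from the complex of the two partners, by 21.4 kcal/mol. And how much hangs on the functional and the basis set? On the geometries optimised at B3LYP-D3(BJ)/ma-def2-SVP (with p functions on hydrogen), the saddle point's and those of the minima on both sides, the barrier in electronic energy above the complex of the two partners in a conductor-like polarizable continuum model of acetonitrile comes to 23.9 kcal/mol at B3LYP-D3(BJ)/ma-def2-SVP (with p functions on hydrogen), 26.4 kcal/mol at B3LYP-D3(BJ)/def2-TZVP, 30.8 kcal/mol at PBE0-D3(BJ)/def2-TZVP, 34.2 kcal/mol at ωB97X-D/def2-TZVP and 34.7 kcal/mol at ωB97M-V/def2-TZVP. The blind forecast of 30.0 kcal/mol for the barrier in electronic energy above the complex of the two partners at ωB97M-V/def2-TZVP//B3LYP-D3(BJ)/ma-def2-SVP (with p functions on hydrogen) in a conductor-like polarizable continuum model of acetonitrile was 4.7 kcal/mol too low.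

One question remains: how far has each bond come at the saddle point? The computed structure has a bond order of 0.44 for S7-C9 at the transition state and a bond order of 0.21 for C9-F8. S7-C9 has covered 47% of the way to its product bond order, and C9-F8 has covered 77% of the way to its product bond order. On average the two forming and breaking bonds stand at 62% of their change in bond order. The blind forecast that the transition state would be late holds: the transition state is late.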